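The first thought on seeing `C[C:6](C)=[N+:1]=[N-:4].C[C:7]#[C:2]C(F)F>>C[C:6]1(C)[N:1]=[N:4][C:7](C)=[C:2]1C(F)F` goes to the diazo carbon and to the end of the alkyne it must reach. The step drawn here, read from left to right, is a 1,3-dipolar cycloaddition of a diazo compound to an alkyne. Partner A is `C[C:6](C)=[N+:1]=[N-:4]`, which bears N1, N4 and C6, and partner B is `C[C:7]#[C:2]C(F)F`, which bears C2 and C7. On the drawn structures, C6 carries two methyl groups and is joined to N1, and N1 is joined to the terminal nitrogen N4. The alkyne carries a methyl group on C7 and a difluoromethyl group on C2. Two bonds form, C6-C2 and N4-C7, and the five atoms C6, N1, N4, C7 and C2 make up the ring of the product. In that ring C6-N1 drops to a single bond and C2-C7 drops to a double bond.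

The forecaster reasoned that the two methyl groups should make C6 the nucleophilic end of the dipole. The difluoromethyl group was thought to draw density from the alkyne carbons. The forecaster concluded that C6-C2 should be the shorter of the two forming bonds at the transition state, with N4-C7 noticeably longer. The methyl groups on C6 and the difluoromethyl group on C2 were expected to stretch C6-C2 somewhat. The forecaster judged the diazo compound a reactive dipole and the alkyne moderately activated by its fluorinated group. The forecaster argued that the methyl groups on C6 and C7 should add some cost. The forecaster reasoned that these effects should fix the barrier above the complex of the two partners. The two new bonds were expected to be still long at the saddle point, with both fragments only modestly bent. The strongly exothermic overall step was expected to place the transition state on the early side.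

The calculation starts with the shape of the path. Along the path the bonds change in one stage. The optimised saddle point has C6-C2 measuring 2.33 Å at the transition state. The forecast of 2.25 Å for C6-C2 was 0.08 Å too short, which counts as a hit. The other forming bond appears as N4-C7 measuring 2.31 Å. The forecast of 2.50 Å for N4-C7 was 0.19 Å too long. For scale, the finished ring has C6-C2 measuring 1.51 Å at the product end of the path and N4-C7 measuring 1.44 Å.

Distances alone leave open how much bonding has taken place at the saddle point, and bond orders speak to that. Bond orders are Wiberg bond orders in the IAO basis and charges are IAO charges, at B3LYP-D3(BJ)/def2-SVP. The bond order of C6-C2 at the transition state, 0.26, and that of N4-C7, 0.24, are about the same. In terms of progress, C6-C2 has covered 26% of the way to its product bond order at the transition state, and N4-C7 has covered 23% of the way to its product bond order. The two forming bonds have made 24% of their change in bond order on average, with a synchronicity of 0.92 at the transition state. The bonds already present in the two partners have their own numbers, and the saddle point shows C6-N1 with a bond order of 1.30 at the transition state, C2-C7 with a bond order of 2.48 and N1-N4 with a bond order of 2.28. Concerning the look of this structure, the blind forecast that the transition state would be early holds: the transition state is early.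

Next come the electrons that pass between the two molecules. Partner A has given up 0.15 e of charge at the transition state, and partner B has taken up 0.15 e of charge at the transition state. The frontier orbitals of the pair sit alongside this. The gap from the HOMO of partner A to the LUMO of partner B at B3LYP-D3(BJ)/def2-SVP, 5.6 eV, is smaller than the gap from the HOMO of partner B to the LUMO of partner A at B3LYP-D3(BJ)/def2-SVP, 6.8 eV.

What remains is the energy of the step, the number a bench chemist asks about when deciding whether to mix the two. The setting, unless another is named: electronic energy, M06-2X/def2-TZVP//B3LYP-D3(BJ)/def2-SVP, the gas phase, with a barrier measured from the complex of the two partners. The step as a whole comes with a reaction energy of -53.2 kcal/mol between the minima at the two ends of the path, in electronic energy at M06-2X/def2-TZVP//B3LYP-D3(BJ)/def2-SVP in the gas phase. For the crossing itself, the calculation gives a barrier that comes to 15.3 kcal/mol above the complex of the two partners, in electronic energy at M06-2X/def2-TZVP//B3LYP-D3(BJ)/def2-SVP in the gas phase. The blind forecast of 14.0 kcal/mol for the barrier in electronic energy above the complex of the two partners at M06-2X/def2-TZVP//B3LYP-D3(BJ)/def2-SVP in the gas phase was 1.3 kcal/mol too low, which counts as a hit.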